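The bonds change inside a ring of five atoms at the saddle point, and the easiest way to see it is to walk along the chain of the starting material `C[C:4]#[C:7]C/[C:3](N)=[CH:1]\N`. C1 is the end carbon of the alkene and carries an amino group. Its neighbour C3 carries the other amino group and a methylene group. That methylene leads to C7, one carbon of the alkyne, and C7 is joined to C4, the alkyne carbon that bears the methyl group. C1, C3, the methylene carbon, C7 and C4 are thus strung out in a row, and the two ends of the row are C1 and C4.

In the product `C[C:4]1=[C-:7]C[C:3](=[NH2+])[C@H:1]1N` these two ends are joined: C1-C4 forms. The triple bond C7-C4 drops to a double bond, and the double bond C3-C1 drops to a single bond. As drawn, C7 is left with a negative formal charge, and the nitrogen on C3 takes a positive one, now doubly bonded to its carbon. A neutral open chain turns into a carbocycle with separated charges.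

For somebody who wants to use such a ring closure, the questions are plain ones. How high is the barrier? How does the product stand in energy against the open chain? And how much does each answer move when the same structures are handed to another level of theory?

A word on conventions comes before any energy: unless something else is named, an energy here is an electronic energy at B3LYP-D3(BJ)/def2-SVP in the gas phase, and a barrier is counted from the minimum at the reactant end of the path. The saddle point and the minima on both sides of it were optimised at that level, and each other level only re-evaluates the energy on those structures.

For the climb to the saddle point the calculation finds a barrier in electronic energy above the minimum at the reactant end of the path at B3LYP-D3(BJ)/def2-SVP in the gas phase that comes to 58.7 kcal/mol. The ring-closed product comes out with a 34.8 kcal/mol reaction energy in electronic energy between the minima at the two ends of the path at B3LYP-D3(BJ)/def2-SVP in the gas phase.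

Next in line by name is the same level with the dispersion correction left off. Here going from B3LYP-D3(BJ)/def2-SVP to B3LYP/def2-SVP//B3LYP-D3(BJ)/def2-SVP, in electronic energy in the gas phase, raises the barrier, counted from the minimum at the reactant end of the path, by 2.8 kcal/mol. The computed result is a barrier in electronic energy above the minimum at the reactant end of the path at B3LYP/def2-SVP//B3LYP-D3(BJ)/def2-SVP in the gas phase that comes to 61.4 kcal/mol, and alongside it stands a 37.2 kcal/mol reaction energy in electronic energy between the minima at the two ends of the path at B3LYP/def2-SVP//B3LYP-D3(BJ)/def2-SVP in the gas phase.

Then come the two levels with the other basis set. For the first of them, going from B3LYP-D3(BJ)/def2-SVP to M06-2X/def2-TZVP//B3LYP-D3(BJ)/def2-SVP, in electronic energy in the gas phase, raises the barrier, counted from the minimum at the reactant end of the path, by 3.1 kcal/mol. This level returns a barrier in electronic energy above the minimum at the reactant end of the path at M06-2X/def2-TZVP//B3LYP-D3(BJ)/def2-SVP in the gas phase that comes to 61.8 kcal/mol, and for the product a 38.9 kcal/mol reaction energy in electronic energy between the minima at the two ends of the path at M06-2X/def2-TZVP//B3LYP-D3(BJ)/def2-SVP in the gas phase.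

The remaining level has a 35.0 kcal/mol reaction energy in electronic energy between the minima at the two ends of the path at ωB97M-V/def2-TZVP//B3LYP-D3(BJ)/def2-SVP in the gas phase. For the ring closure itself it yields a barrier in electronic energy above the minimum at the reactant end of the path at ωB97M-V/def2-TZVP//B3LYP-D3(BJ)/def2-SVP in the gas phase that comes to 57.6 kcal/mol.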